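In `C/[N:9]=[CH:3]/[CH-:1][N+:8]#[C:2]c1ccccc1>>C[n:9]1[cH:3][cH:1][n:8][c:2]1-c1ccccc1` the one bond to make is C2-N9, and the drawing has no bond to break. The step drawn here, read from left to right, is a ring closure of a C-imidoyl nitrile ylide to an imidazole.

Here is what a chemist has to work with. C2 carries the phenyl ring and is drawn triple-bonded to N8. N8 holds the formal positive charge, and its neighbour C1 holds the formal negative one. C1 is tied to C3, C3 is double-bonded to N9, and N9 carries the methyl group. So the two ends of this open chain are C2 and N9, and the new bond joins them. The product `Cn1ccnc1-c1ccccc1` has a five-membered ring, with the methyl group on one ring nitrogen and the phenyl ring on the carbon next to it.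

Making that one bond reworks the rest of the chain. In the drawn product, C3-N9 drops to a single bond, C1-C3 rises to a double bond, and C2-N8 goes from triple to double. That leaves three practical questions. How close have the two ends come at the transition state? Has the rest of the chain started to shift by then? Does N9 hand electrons over to C2 on the way in?

Start with the distance. The optimised structure has a C2-N9 distance of 2.64 Å at the transition state, and the finished ring has a C2-N9 distance of 1.38 Å at the product end of the path. To put the bonding on a scale: by bond order is meant the Wiberg bond order in the IAO basis, by charge the IAO charge, at B3LYP-D3(BJ)/def2-SVP. C2-N9 has made 7% of its change in bond order at the transition state. That new link stands at a bond order of 0.16 for C2-N9. The three bonds being reworked along the chain show a bond order of 1.22 for C1-C3, a bond order of 2.19 for C2-N8 and a bond order of 1.71 for C3-N9.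

What about the electrons? The calculation starts with C2 with a charge of 0.05 e at the reactant end of the path and N9 with a charge of -0.31 e. Next come C2 with a charge of 0.19 e at the transition state and N9 with a charge of -0.34 e.

Where does this point lie between the open chain and the ring? The saddle point is early. Is anything hiding along the way, such as a pause partway? The path has a single stage.

Now for the energy a synthetic chemist cares about. Here energies are given in electronic energy at ωB97M-V/def2-TZVP//B3LYP-D3(BJ)/def2-SVP in the gas phase and a barrier is counted from the reactant at its lowest located minimum, unless something else is named. How high is the climb? It comes out as a 2.4 kcal/mol barrier at ωB97M-V/def2-TZVP//B3LYP-D3(BJ)/def2-SVP in the gas phase, in electronic energy, above the reactant at its lowest located minimum. And where does the step end? The ring closure finishes with a -66.0 kcal/mol reaction energy at ωB97M-V/def2-TZVP//B3LYP-D3(BJ)/def2-SVP in the gas phase, in electronic energy, between the reactant and the product, each at its lowest located minimum.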